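Let us start at the board with what the forecaster had in front of it: the structures, the bonds that change, the level and the medium. It had no energy, no distance and no bond order from the calculation. We draw what it saw: `O=[N+]([O-])[C:6]1=[CH:7][CH2:8][S:9][CH:2]=[CH:3]1>>O=[N+]([O-])/[C:6]([CH:7]=[CH2:8])=[CH:3]/[CH:2]=[S:9]`. As drawn, from left to right, this step is a six-electron ring opening of a 2H-thiopyran, in which the bond from sulfur to the saturated ring carbon breaks, to an open-chain thiocarbonyl compound with a cis middle double bond.

Let us read the drawing slowly. The reactant has a six-membered ring of five carbons and one sulfur, and the nitro group sits on C6. C8 is the saturated ring carbon, bonded to S9 and C7. The one bond that breaks is S9-C8. Going around the ring, we see C8-C7 rise to a double bond, C7-C6 drop to a single bond, C6-C3 rise to a double bond, C3-C2 drop to a single bond and S9-C2 rise to a double bond. The product has no ring: C8 is now the end of a vinyl arm on C6, and S9 is the sulfur of a thiocarbonyl group at the far end of the chain.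

From these structures the forecaster reasoned toward three things: the barrier, the length of S9-C8 at the transition state, and the look of that transition state. The forecaster reasoned that the carbon-sulfur single bond was long and fairly weak. It thought that sulfur was polarizable. It argued that stretching this bond should cost less than stretching a comparable carbon-oxygen bond. The forecaster inferred a figure for the barrier from that, and it guessed a figure for the stretched bond. It judged that a transition state of this class should be central, neither reactant-like nor product-like.

Now we turn to the calculation. Energies are given in free energy (low modes after Grimme, 1 M) at ωB97M-V/def2-TZVP//B3LYP-D3(BJ)/def2-SVP in the gas phase and a barrier is counted from the minimum at the reactant end of the path, unless something else is named. Along the path we find that the path has a single stage, and the saddle point on it carries a single imaginary frequency of 214i cm-1.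

What does the medium do to the height of this step? At B3LYP-D3(BJ)/def2-SVP, in electronic energy, the SMD (solvation model based on density) continuum model of acetonitrile in place of the gas phase moves the barrier, counted from the reactant at its lowest located minimum, by 0.8 kcal/mol: the two values count as about the same. At B3LYP-D3(BJ)/def2-SVP, in electronic energy, the SMD (solvation model based on density) continuum model of toluene in place of the gas phase moves the barrier, counted from the reactant at its lowest located minimum, by 0.4 kcal/mol: the two values count as about the same.

Now we write the height itself on the board. One set of structures, the saddle point and the minima on both sides as optimised at B3LYP-D3(BJ)/def2-SVP, gives a barrier in free energy (low modes after Grimme, 1 M) above the minimum at the reactant end of the path in the gas phase of 23.8 kcal/mol at B3LYP-D3(BJ)/def2-SVP, 24.5 kcal/mol at B3LYP-D3(BJ)/def2-TZVP, 28.4 kcal/mol at PBE0-D3(BJ)/def2-SVP, 29.8 kcal/mol at ωB97X-D/def2-SVP and 31.7 kcal/mol at ωB97M-V/def2-TZVP. The blind forecast of 28.0 kcal/mol for the barrier in free energy (low modes after Grimme, 1 M) above the minimum at the reactant end of the path at ωB97M-V/def2-TZVP//B3LYP-D3(BJ)/def2-SVP in the gas phase was 3.7 kcal/mol too low. For the step as a whole, we note a 26.3 kcal/mol reaction energy in free energy (low modes after Grimme, 1 M) between the minima at the two ends of the path at ωB97M-V/def2-TZVP//B3LYP-D3(BJ)/def2-SVP in the gas phase.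

Next comes the bond that breaks. The optimised structures take S9-C8 from an S9-C8 distance of 1.84 Å at the reactant end of the path to an S9-C8 distance of 2.65 Å at the transition state. The forecast of 2.35 Å for S9-C8 was 0.30 Å too short.

To see the rest of the ring we need one more convention: by bond order is meant the Wiberg bond order in the IAO basis, by charge the IAO charge, at B3LYP-D3(BJ)/def2-SVP. At the saddle point the breaking bond shows a bond order of 0.29 for S9-C8 at the transition state. Around the ring we then read a bond order of 1.64 for S9-C2, a bond order of 1.59 for C8-C7 and a bond order of 1.46 for C6-C3. Beside them stand a bond order of 1.27 for C7-C6 and a bond order of 1.30 for C3-C2.

We look next at the two atoms of the breaking bond. Sulfur carries a charge of 0.20 e on S9 at the reactant end of the path and a charge of 0.03 e on S9 at the transition state. The carbon partner carries a charge of -0.32 e on C8 at the reactant end of the path and a charge of -0.21 e on C8 at the transition state.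

How far along is the breaking bond at the saddle point? S9-C8 has covered 77% of the way to its product bond order. The blind forecast that the transition state would be central does not hold: this is a late transition state.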